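Which groups sit on the reacting atoms as drawn? The reaction is `COc1cccc([C:9](=O)[C@@:4]2(C)[CH:8]=[CH:3][CH:6]=[CH:2]2)c1>>COc1cccc([C:9](=O)[C@@H:8]2[C:4](C)=[CH:2][CH:6]=[CH:3]2)c1`. The reactant holds a five-membered carbon ring with two double bonds. The one saturated carbon of that ring is C4, and it carries a methyl group and an acyl group. The carbonyl carbon of the acyl group is C9, which also bears an aromatic ring with a methoxy group meta to the carbonyl. C4 has two ring neighbours, C8 and C2, and each of these is a ring carbon with one hydrogen.

The step drawn here, read from left to right, is a [1,5]-sigmatropic shift of an acyl group around a cyclopentadiene ring.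

Where do the double bonds of the ring lie on the left? C8-C3 and C6-C2 are the double bonds, C3-C6 is the single bond that joins them, and C4 links C2 to C8.

Which bonds to the acyl group change? C9-C4 breaks and C9-C8 forms. The acyl group passes from C4 to its ring neighbour C8, and the methyl group stays on C4.

What becomes of the bonds within the ring? C8-C3 drops to a single bond, and so does C6-C2. C3-C6 rises to a double bond, and so does C4-C2.

What is new in the product? C8 is now the saturated carbon of the ring, and it bears the acyl group and its hydrogen. C4 is now a doubly bonded ring carbon that bears the methyl group. The aromatic ring and its methoxy group stand as they do on the left.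

Gas phase, electronic energies, barriers from the reactant at its lowest located minimum; the geometries come from B3LYP-D3(BJ)/def2-SVP. From B3LYP/def2-SVP to B3LYP-D3(BJ)/def2-SVP this step's barrier goes from 26.0 kcal/mol to 26.7 kcal/mol: by +0.7 kcal/mol. The class's own record, 60 steps computed alike: a median move of +0.3 kcal/mol, eight of ten from -0.4 kcal/mol to +1.2 kcal/mol: this step lies inside that span. A small median move, +0.3 kcal/mol: on a next step of this class computed alike allow for 0.9 kcal/mol around the barrier at B3LYP/def2-SVP with the median added: so near the sum came to the barrier at B3LYP-D3(BJ)/def2-SVP in eight of ten or more of these steps. Tried on this step: 26.3 kcal/mol expected, 26.7 kcal/mol found at B3LYP-D3(BJ)/def2-SVP: off by 0.4 kcal/mol, inside the allowance.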